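In the reactant `CC[C:7](=[CH2:8])[CH2:2][O:6][C:5](OC)=[CH2:4]` the oxygen O6 links two unsaturated fragments. On one side stands C5, which bears a methoxy group and is drawn with a double bond to the methylene end C4. On the other side stands the methylene C2, bonded to C7, which carries an ethyl group and is drawn with a double bond to the methylene end C8. The product `CC[C:7]([CH2:8][CH2:4][C:5](OC)=[O:6])=[CH2:2]` shows what has to happen. C4-C8 forms and O6-C2 breaks. C5-O6 rises to a double bond, C2-C7 rises to a double bond, C4-C5 drops to a single bond and C7-C8 drops to a single bond. The reacting atoms form a ring of six atoms at the transition state, in the chair shape.

How high is the climb? The forecaster reasoned that the methoxy group on C5 should feed electron density into the fragment around C5 and should steady the positive character developing there as the carbon-oxygen bond stretches. It thought that the ethyl group on C7 would change the picture only slightly, and that the open methylene end C8 should let the new bond close with ease. The barrier was therefore expected to lie somewhat under that of the plain allyl vinyl ether. For the reaction energy, the forecaster argued that trading a carbon-carbon double bond and a carbon-oxygen single bond for an ester carbonyl and a carbon-carbon single bond should release much energy. It judged that the substitution of the two alkenes would roughly balance.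

A convention comes before any energy: barriers are counted from the reactant at its lowest located minimum; unless something else is named they are given in electronic energy, in the gas phase, at ωB97M-V/def2-TZVP//B3LYP-D3(BJ)/def2-SVP. For this saddle point the calculation finds a 25.2 kcal/mol barrier in electronic energy above the reactant at its lowest located minimum at ωB97M-V/def2-TZVP//B3LYP-D3(BJ)/def2-SVP in the gas phase. On the height of the climb, the blind forecast of 26.0 kcal/mol for the barrier in electronic energy above the reactant at its lowest located minimum at ωB97M-V/def2-TZVP//B3LYP-D3(BJ)/def2-SVP in the gas phase was 0.8 kcal/mol too high, which counts as a hit. The energy of the whole step comes out as a -36.9 kcal/mol reaction energy in electronic energy between the separate, relaxed molecules of the two sides at ωB97M-V/def2-TZVP//B3LYP-D3(BJ)/def2-SVP in the gas phase. The blind forecast of -25.0 kcal/mol for the reaction energy in electronic energy between the separate, relaxed molecules of the two sides at ωB97M-V/def2-TZVP//B3LYP-D3(BJ)/def2-SVP in the gas phase was 11.9 kcal/mol too high.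

The starting point of the count can be chosen differently. The same saddle point then has a 22.7 kcal/mol barrier in electronic energy above the minimum at the reactant end of the path at ωB97M-V/def2-TZVP//B3LYP-D3(BJ)/def2-SVP in the gas phase.

The level of theory is the remaining variable. Across the levels, keeping the structures of the saddle point and of the minima on both sides as B3LYP-D3(BJ)/def2-SVP gave them, the barrier in electronic energy above the reactant at its lowest located minimum in the gas phase is 21.2 kcal/mol at B3LYP-D3(BJ)/def2-SVP, 20.4 kcal/mol at B3LYP/6-31G(d), 25.6 kcal/mol at M06-2X/6-311+G(d,p), 24.6 kcal/mol at ωB97X-D/6-311+G(d,p) and 25.2 kcal/mol at ωB97M-V/def2-TZVP. Each can be set against the level of the geometry itself: in electronic energy in the gas phase, the change from B3LYP-D3(BJ)/def2-SVP to B3LYP/6-31G(d)//B3LYP-D3(BJ)/def2-SVP moves the barrier, counted from the reactant at its lowest located minimum, by 0.8 kcal/mol, which counts as about the same. With the next functional, in electronic energy in the gas phase, the change from B3LYP-D3(BJ)/def2-SVP to M06-2X/6-311+G(d,p)//B3LYP-D3(BJ)/def2-SVP raises the barrier, counted from the reactant at its lowest located minimum, by 4.4 kcal/mol. Finally, in electronic energy in the gas phase, the change from B3LYP-D3(BJ)/def2-SVP to ωB97X-D/6-311+G(d,p)//B3LYP-D3(BJ)/def2-SVP raises the barrier, counted from the reactant at its lowest located minimum, by 3.4 kcal/mol.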